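`C/[N+:2]([O-:6])=[CH:7]/c1ccc(F)cc1.C1[CH:9]=[CH:8]1>>C[N:2]1[O:6][C@H:8]2C[C@H:9]2[C@H:7]1c1ccc(F)cc1`

`C/[CH:7]=[N+:2](/C)[O-:6].C1[CH:9]=[CH:8]1>>C[C@H:7]1[N:2](C)[O:6][C@H:8]2C[C@@H:9]12`

Taken from left to right as drawn, the one reaction is a 1,3-dipolar cycloaddition of a nitrone to an alkene and so is the other.

The 4-fluorophenyl member carries a 4-fluorophenyl group on C7 where the methyl member carries a methyl group, and that is the single change between the two structures. In each member, the left-hand side holds two molecules: a nitrone, with a C7-N2 double bond, a positive formal charge on N2 and a negative one on O6, and cyclopropene, with its C9-C8 double bond in a three-membered ring. The right-hand side holds one molecule with no formal charges, in which a five-membered ring of N2, O6, C8, C9 and C7 shares the C9-C8 bond with the three-membered ring. Two bonds are new on the right-hand side, C7-C9 and O6-C8. No bond is gone outright: C7-N2 drops to a single bond, and C9-C8 drops to a single bond. The changed group stands directly on C7, an atom whose bonds change: on the left-hand side on the carbon end of the C7-N2 double bond, on the right-hand side on the ring carbon that holds the new C7-C9 bond. In the 4-fluorophenyl member the fluorine stands further off, at the para position of the benzene ring attached to C7.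

Reactants and products keep the structures optimised at B3LYP-D3(BJ)/def2-SVP, at whichever level their energy is computed; neither the kind of energy nor the medium changes: each number is an electronic reaction energy in the gas phase; lower means more negative or less positive, and a lower member is named only where the two differ by more than 1.0 kcal/mol; both reaction energies are defined alike: the difference between the separate, relaxed molecules of the two sides, with the left-hand side subtracted.

The 4-fluorophenyl member's reaction energy at B3LYP-D3(BJ)/def2-SVP amounts to -49.7 kcal/mol, the methyl member's to -53.8 kcal/mol, so that the methyl member lies 4.1 kcal/mol lower.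

The 4-fluorophenyl member has a reaction energy of -43.3 kcal/mol at B3LYP-D3(BJ)/def2-TZVP, the methyl member one of -46.8 kcal/mol, so that the methyl member lies 3.5 kcal/mol lower.

The difference, the methyl member's reaction energy less the 4-fluorophenyl member's, is itself a reaction energy: that of a formal exchange, the methyl member's reaction run forwards and the 4-fluorophenyl member's run backwards.

On going from B3LYP-D3(BJ)/def2-SVP to B3LYP-D3(BJ)/def2-TZVP the reaction energy of the 4-fluorophenyl member shifts by +6.4 kcal/mol, the one of the methyl member by +7.0 kcal/mol; that takes the difference from -4.1 kcal/mol to -3.5 kcal/mol: a change of 0.6 kcal/mol.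

In this class, where 286 pairs of 353 reactions are counted, by size, reaction energies shift by 7.1 kcal/mol in the median and differences change by 0.6 kcal/mol; eight in ten differences change by no more than 1.1 kcal/mol; for the 195 pairs that can be ranked at B3LYP-D3(BJ)/def2-SVP, the ranking at B3LYP-D3(BJ)/def2-TZVP is the same in 176, reversed in none and too close to call in 19; this pair is part of that count.

If a further pair from the class is to be judged, the difference at B3LYP-D3(BJ)/def2-SVP serves as the estimate at B3LYP-D3(BJ)/def2-TZVP, to within 1.1 kcal/mol eight times out of ten; in 176 of the 195 ranked pairs the lower member stays the same; the 0.6 kcal/mol of a difference compares with 7.1 kcal/mol for a reaction energy on its own: at least double; the counts compare one setting with the other and give no verdict on either level.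

In this pair the difference changes by 0.6 kcal/mol, within the rule's 1.1 kcal/mol; the methyl member stays the lower member, at B3LYP-D3(BJ)/def2-SVP and at B3LYP-D3(BJ)/def2-TZVP.

How often such an estimate holds was counted on some computed cases of the class; for further cases it may hold less often.

B3LYP-D3(BJ)/def2-TZVP puts the reaction energies too high: on the same geometries ωB97M-V/def2-TZVP gives -55.1 kcal/mol for the 4-fluorophenyl member and -56.6 kcal/mol for the methyl member.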